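Which bonds have to be made and broken when `O=[N+]([O-])c1ccc([Se@@:5]([CH2:7][CH3:3])=[O:4])cc1>>[CH2:3]=[CH2:7].O=[N+]([O-])c1ccc([Se:5][OH:4])cc1` runs from left to right?

As drawn, from left to right, this step is a selenoxide syn elimination.

Let us start with the bonds. H3-O4 forms, H3-C3 breaks, C7-Se5 breaks, C3-C7 rises to a double bond, and Se5-O4 drops to a single bond. That makes one new bond, two bonds lost and two bonds whose order changes, all in the same step.

Now look at the molecule that carries these atoms. The reactant, `[CH3:3][CH2:7][Se@@:5](=[O:4])c1ccc([N+](=O)[O-])cc1`, is a single neutral molecule built around the selenium atom Se5. Three groups stand on Se5: an ethyl group, joined through C7; the oxygen O4, joined by a double bond; and a six-membered benzene ring. The drawing gives Se5 a defined configuration. The ring has a nitro group at the position para to Se5. The nitrogen of that group has a formal positive charge and one of its oxygens a formal negative charge, and the two cancel. The bonds of the ring and of the nitro group stay out of the changes named above.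

Take the ethyl group next. C7 is its methylene carbon and bears two hydrogens, C3 and Se5. C3 is its methyl carbon and bears three hydrogens, and H3 is one of them. Read along the drawn bonds from O4: you pass Se5, then C7, then C3, and arrive at H3. O4 and H3 are the two ends of a chain of five atoms.

One molecule gives two. In `[CH2:3]=[CH2:7]`, C3 and C7 share the new double bond and each bears two hydrogens. In `O=[N+]([O-])c1ccc([Se:5][OH:4])cc1`, Se5 bears the ring and O4, and O4 now bears the former H3.

In this class one molecule passes through the saddle point; level, geometries and harmonic frequencies: B3LYP-D3(BJ)/def2-SVP, gas phase; both barriers count from the reactant at its lowest located minimum.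

Added here is the change in zero-point energy, the energy that a molecule's vibrations keep even at absolute zero.

In electronic energy 18.3 kcal/mol, with zero-point energy 15.0 kcal/mol: this reaction's correction comes to -3.3 kcal/mol.

Over 69 counted reactions of the class: a median of -3.6 kcal/mol, -3.9 kcal/mol to -3.3 kcal/mol for four in five.

Taking 3.6 kcal/mol off the electronic barrier of each of these reactions gave the one with zero-point energy to within 0.3 kcal/mol in at least four cases in five: the margin to keep.

18.3 kcal/mol less 3.6 kcal/mol leaves 14.7 kcal/mol; computed: 15.0 kcal/mol; the gap, 0.3 kcal/mol, lies inside the margin. On the same geometries the more reliable ωB97M-V/def2-TZVP gives this step an electronic barrier of 26.1 kcal/mol.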